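Which bonds change when this cyclobutene opens, and how high is the barrier of the step?

Start with the drawing, which puts a benzene ring on one of the reacting carbons: `COC(=O)c1ccc([C@@H:1]2[CH:5]=[CH:4][CH2:6]2)cc1>>COC(=O)c1ccc(/[CH:1]=[CH:5]/[CH:4]=[CH2:6])cc1`. As drawn, from left to right, this step is an electrocyclic ring opening of a cyclobutene.

The reactant holds a four-membered ring of carbon atoms, and its members run C1, C5, C4, C6 around the ring. C1 is the one substituted ring carbon. It bears a hydrogen and the benzene ring, and that benzene ring carries a methyl ester at the position para to C1. C1 is a stereocentre, drawn with one defined configuration. C5 and C4 are the two alkene carbons of the ring, each with one hydrogen, and C5-C4 is the ring's double bond. C6 is a methylene carbon with no other group on it.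

C1-C6 joins the two saturated carbons of the ring, and this is the bond that breaks. The ring is lost with it, and the four carbons now form an open chain in the order C1, C5, C4, C6. C1-C5 rises to a double bond, C4-C6 rises to a double bond, and C5-C4 drops to a single bond. The product has no stereocentre. The new double bond at C1 is drawn trans, with the benzene ring on C1 and C4 on C5 lying across it. C6 is now a terminal methylene, and C1 bears the benzene ring and one hydrogen.

The geometries come from B3LYP-D3(BJ)/def2-SVP; the barriers, electronic energies in the gas phase, count from the reactant at its lowest located minimum. At M06-2X/def2-TZVP this step's barrier is 30.7 kcal/mol, at ωB97M-V/def2-TZVP 31.6 kcal/mol: a move by +0.9 kcal/mol. Eight of ten of the 208 steps of its class computed alike show a move between 0.0 kcal/mol and +0.9 kcal/mol, with a median of +0.3 kcal/mol: this step lies at the upper edge of that span. A small median move, +0.3 kcal/mol: on a next step of this class computed alike allow for 0.6 kcal/mol around the barrier at M06-2X/def2-TZVP with the median added: so near the sum came to the barrier at ωB97M-V/def2-TZVP in eight of ten or more of these steps. Held against this step: the sum, 31.0 kcal/mol, lies 0.6 kcal/mol from the barrier at ωB97M-V/def2-TZVP, 31.6 kcal/mol: inside the allowance.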